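The bonds that have to break in `C[C:3]1=[C:1](c2ccc(Br)cc2)[O:9][C:2](=[O:6])[C:10]1=[O:7]>>C[C:3]([C:1](c1ccc(Br)cc1)=[O:9])=[C:10]=[O:7].[C-:2]#[O+:6]` are O9-C2 and C2-C10.

As drawn, from left to right, this step is a loss of carbon monoxide from a furan-2,3-dione to an alpha-oxoketene.

What does the reactant look like around these bonds? It is a five-membered ring of O9, C2, C10, C3 and C1. C2 carries a double bond to O6 and stands between the ring oxygen O9 and C10. C10 carries a double bond to O7, so two carbonyl carbons sit side by side in the ring. The ring's one carbon-carbon double bond joins C3 and C1.

What sits on the ring? C3 bears a methyl group, and C1 bears a phenyl ring with bromine in the para position. The ring oxygen O9 is bonded to C1 and to C2. None of the five ring atoms carries hydrogen. The methyl group and the bromophenyl group keep all their bonds as drawn.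

Which atoms leave? The two bonds to break are the two ring bonds of C2. With O9-C2 and C2-C10 lost, the ring is open, and C2 departs with O6 as carbon monoxide. One molecule thus gives two, and no two atoms that stood apart in the reactant end up bonded.

How do the remaining bonds change? C2-O6 rises to a triple bond. O9-C1 rises to a double bond, and C3-C1 drops to a single bond. C10-C3 rises to a double bond.

What is new in the larger product? It is an open chain with a ketone at C1, where O9 is now a carbonyl oxygen beside the bromophenyl group. C3 keeps its methyl group and now has a double bond to C10, and C10 bears O7, which makes C10 the central carbon of a ketene.

Both barriers count from the reactant at its lowest located minimum, at B3LYP-D3(BJ)/def2-SVP, with geometries and harmonic frequencies of that level, as an ideal gas at 298.15 K and 1 atm; in this class one molecule passes through the saddle point. Added here are the changes in zero-point energy and thermal enthalpy and the entropy term, which is minus the temperature times the change in entropy. In electronic energy 35.6 kcal/mol, in free energy 31.6 kcal/mol: this reaction's correction comes to -4.0 kcal/mol. By itself the entropy term is -1.8 kcal/mol: on one molecule's way to the saddle point, translation and nearly all rotation stay as they were. 313 reactions of the class are counted: their median correction is -4.0 kcal/mol, and four of five run from -4.5 kcal/mol to -3.2 kcal/mol; here it lies inside that range. What to try on a further reaction of the class: take off 4.0 kcal/mol, allow a margin of 0.8 kcal/mol; at least four cases in five stayed inside that. 35.6 kcal/mol less 4.0 kcal/mol leaves 31.6 kcal/mol; computed: 31.6 kcal/mol; the gap, 0.0 kcal/mol, lies inside the margin.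

How often such an estimate holds was counted on some computed cases of the class; for further cases it may hold less often.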